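How do the bonds change in this step, `O=[C:2]=[CH:4]C(F)(F)F.CC(C)[C:5](C)=[C:3]=O>>CC(C)[C@:5]1(C)[C:2](=O)[C@@H:4](C(F)(F)F)[C:3]1=O`?

Two bonds have to form, C4-C3 and C2-C5, and no drawn bond breaks outright: C4-C2 drops to a single bond and C5-C3 drops to a single bond. As drawn, from left to right, this step is a [2+2] cycloaddition of two ketenes to a cyclobutane-1,3-dione.

Take the left side one molecule at a time. In `O=[C:2]=[CH:4]C(F)(F)F`, C2 is the ketene carbon that carries the oxygen, and C4 carries one hydrogen and the trifluoromethyl group. In `C[C:5](=[C:3]=O)C(C)C`, C3 is the ketene carbon that carries the oxygen, and C5 carries a methyl group and an isopropyl group. The right side is one molecule, `CC(C)[C@:5]1(C)[C:2](=O)[C@@H:4](C(F)(F)F)[C:3]1=O`, with a four-membered ring that runs from C2 to C4 to C3 to C5 and back to C2. Each new bond runs from the oxygen-bearing carbon of one ketene to the substituted carbon of the other. In the ring, the carbonyl carbons C2 and C3 alternate with C4 and C5, and C2 and C3 have no bond to each other. The product is drawn with a defined configuration at C4 and at C5.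

Both levels are run on one set of geometries, from B3LYP-D3(BJ)/def2-SVP; a reaction energy is the difference between the separate, relaxed molecules of the two sides; the comparison is of electronic energies in the gas phase. This step's reaction energy reads -22.9 kcal/mol at B3LYP/def2-SVP and -30.7 kcal/mol at B3LYP-D3(BJ)/def2-SVP: a shift of -7.8 kcal/mol. Among the 52 steps counted for this class, the median shift is -7.3 kcal/mol, with eight of ten between -7.9 kcal/mol and -5.2 kcal/mol; this step is among those counted and lies inside that span. With a further step of this class in hand, the reaction energy at B3LYP-D3(BJ)/def2-SVP is estimated as the one at B3LYP/def2-SVP less 7.3 kcal/mol, with a margin of 2.1 kcal/mol, as far as that span reaches from the median; it is the shift's spread that the margin measures: how near either level comes to the true value is another matter. On this step: -22.9 kcal/mol less 7.3 kcal/mol gives -30.2 kcal/mol; the calculation at B3LYP-D3(BJ)/def2-SVP has -30.7 kcal/mol, a gap of 0.5 kcal/mol, inside the margin.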